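We stand at the reactant end of the path, and we put the whole step on the board: `C/[C:8]([CH3:7])=[CH:6]/[CH:2]=[N:5]/c1ccc(C#N)cc1>>C[C:8](=[CH2:7])/[CH:6]=[CH:2]\[NH:5]c1ccc(C#N)cc1`. As drawn, from left to right, this step is a [1,5] sigmatropic shift of hydrogen from a methyl group, cis to the imine carbon and facing the lone pair of nitrogen, to the nitrogen of a 1-azadiene, giving a dienamine.

Let us read the left side atom by atom. C8 carries two methyl groups, and the labelled one is C7, which holds H7 among its three hydrogens. C8 is double-bonded to C6, C6 is singly bonded to C2, and C2 is double-bonded to N5. N5 carries a benzene ring with a cyano group at the para position. That gives us a chain of five atoms from C7 to N5, with H7 at one end and the lone pair of nitrogen at the other.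

Now the right side. The former H7 stands on N5 there, and C7 has become a methylene end. H7-N5 forms and H7-C7 breaks. The chain between them is redrawn as well: C7-C8 rises to a double bond, C8-C6 drops to a single bond, C6-C2 rises to a double bond, and C2-N5 drops to a single bond. The other methyl group on C8 and the ring on N5 take no part in the drawn changes.

Two conventions go up in the corner of the board. The setting, unless another is named: electronic energy, B3LYP-D3(BJ)/def2-SVP, the gas phase; a barrier is measured from the minimum at the reactant end of the path. The charges are IAO charges and the bond orders are of Wiberg's kind, in the IAO basis.

With those in place, we look at H7 and its two neighbours, C7 and N5. 4% of the way along the stretch of the path in which the bonds change the electronic energy at B3LYP-D3(BJ)/def2-SVP in the gas phase lies 9.6 kcal/mol above the minimum at the reactant end of the path; H7-N5 measures 1.93 Å (bond order 0.05), H7-C7 measures 1.10 Å (0.88).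

We walk on along the path with the same three atoms in view. Where does the transition state lie? The transition state lies at 45% of the stretch of the path in which the bonds change.

How high does that saddle point stand? The calculation gives a 24.9 kcal/mol barrier at B3LYP-D3(BJ)/def2-SVP in the gas phase, in electronic energy, above the minimum at the reactant end of the path. Beside it we set a 28.9 kcal/mol barrier at ωB97M-V/def2-TZVP//B3LYP-D3(BJ)/def2-SVP in the gas phase, in electronic energy, above the minimum at the reactant end of the path.

And how far have H7-N5 and H7-C7 come in bond order at that saddle point? At the transition state the two forming and breaking bonds stand, on average, at 51% of their change in bond order; under 40% counts as early and over 60% as late, so it is central; the per cent of the stretch measures something else, the place on the way. The path has a single stage.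

Past the saddle point we look again at H7, N5 and C7. 96% of the way along the stretch of the path in which the bonds change the electronic energy at B3LYP-D3(BJ)/def2-SVP in the gas phase lies 8.7 kcal/mol above the minimum at the reactant end of the path; H7-N5 measures 1.02 Å (bond order 0.82), H7-C7 measures 1.93 Å (0.06). At 96% of that stretch the path is not yet at its end: the energy there lies 7.7 kcal/mol above the minimum at the product end of the path. The step carries a reaction energy of 1.0 kcal/mol at B3LYP-D3(BJ)/def2-SVP in the gas phase, in electronic energy, between the minima at the two ends of the path.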